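A: How high is the barrier to joining these two partners? The step as drawn: `C1[C@@H]2[C@H](C[C@@]3([C@@H](O)CC4CCCCC4)[C:9]4C(C(C)C)=C[C@H]3C[C@@]42C=O)[C@@H](C1)C.C([CH:8]=[CH2:7])#N>>[C@H]1(C)[C@H]2C[C@]3([C@:9]4([CH2:7][CH:8]C#N)C(C(C)C)=C[C@H]3C[C@@]4([C@@H]2CC1)C=O)[C@H](CC1CCCCC1)O`

B: Which bonds change?

A: C9-C7 forms. C7 is the methylene carbon of the acrylonitrile, and C8 carries the cyano group. C7-C8 becomes a single bond, and in the product C8 bears the unpaired electron. In kind, the step is an addition of a carbon radical to an alkene that bears an acceptor group.

B: What surrounds C9?

A: Three ring carbons: the alkene carbon with the isopropyl group, the carbon with the formyl group, and the carbon with the side chain that holds the hydroxyl group and the cyclohexyl ring. In the product C9 has four carbon neighbours.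

B: Two questions for the transition state. How far apart are C9 and C7 there, and how far has C7-C8 stretched?

A: The transition state has C9-C7 of length 2.38 Å in the transition structure, beside C9-C7 measuring 1.54 Å at the path's product end. For C7-C8, the calculation finds C7-C8 measuring 1.33 Å at the reactant end, a C7-C8 distance of 1.35 Å at the saddle point and a C7-C8 distance of 1.49 Å at the product end of the path.

B: And the energy?

A: For the energies, counting starts at the complex of the two partners, in gas-phase free energy (low modes after Grimme, at 298 K and 1 atm). OrbMol v2 (a neural network potential) provided both energies and geometries.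

B: How high is the step, then?

A: The step faces a 4.9 kcal/mol barrier. The start is one located arrangement of the partners, in one conformer, which need not be the lowest.

B: And the balance?

A: The step comes with a -29.4 kcal/mol reaction energy, from the first minimum to the last. The potential imitates ωB97M-V in def2-TZVPD.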